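I start with the structure, `C[Si](C)(C)[C:2]([N:9](C)[CH2:1][CH:4]=[CH2:5])=[CH2:3]`. N9 carries a methyl group, the allyl arm through C1, and the vinyl carbon C2. C2 also holds the trimethylsilyl group and is double-bonded to the methylene end C3. On the allyl arm, C1 is a methylene joined to C4, and C4 is double-bonded to the terminal methylene C5.

Now the product, `C[Si](C)(C)/[C:2](=[N:9]\C)[CH2:3][CH2:5][CH:4]=[CH2:1]`. I go through the changes one at a time. C3-C5 forms. N9-C1 breaks. C2-N9 rises to a double bond. C1-C4 rises to a double bond. C3-C2 drops to a single bond. C4-C5 drops to a single bond. One bond forms, one bond breaks, and the silyl group and the methyl on nitrogen stay where they are. I count the reacting atoms: C3, C2, N9, C1, C4, C5. At the saddle point they form a ring of six atoms, and its shape is a chair.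

I have one step and one saddle point. Its geometry and those of the two minima were optimised once; every other level is a single point on them. How high is the barrier at the geometry's own level? What do the other two levels give for it? What does each give for the reaction energy?

I fix the convention now: the level is B3LYP-D3(BJ)/def2-SVP in the gas phase and the energies are given in electronic energy, unless something else is named; a barrier is counted from the reactant at its lowest located minimum.

Barriers come next. As computed, on the geometries optimised at B3LYP-D3(BJ)/def2-SVP, the saddle point's and those of the minima on both sides, the barrier in electronic energy above the reactant at its lowest located minimum in the gas phase comes to 37.1 kcal/mol at B3LYP-D3(BJ)/def2-SVP, 37.1 kcal/mol at B3LYP/6-31G(d) and 40.5 kcal/mol at M06-2X/def2-TZVP.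

Now I turn to the two sides of the step. At the geometry's own level the calculation gives a -3.2 kcal/mol reaction energy in electronic energy between the separate, relaxed molecules of the two sides at B3LYP-D3(BJ)/def2-SVP in the gas phase. The second level yields a -5.9 kcal/mol reaction energy in electronic energy between the separate, relaxed molecules of the two sides at B3LYP/6-31G(d)//B3LYP-D3(BJ)/def2-SVP in the gas phase. For the third I note a -2.3 kcal/mol reaction energy in electronic energy between the separate, relaxed molecules of the two sides at M06-2X/def2-TZVP//B3LYP-D3(BJ)/def2-SVP in the gas phase.

I finish with the shifts of the barrier against the geometry's own level, in the same order. Going from B3LYP-D3(BJ)/def2-SVP to B3LYP/6-31G(d)//B3LYP-D3(BJ)/def2-SVP, in electronic energy in the gas phase, moves the barrier, counted from the reactant at its lowest located minimum, by 0.0 kcal/mol, which counts as about the same. Going from B3LYP-D3(BJ)/def2-SVP to M06-2X/def2-TZVP//B3LYP-D3(BJ)/def2-SVP, in electronic energy in the gas phase, raises the barrier, counted from the reactant at its lowest located minimum, by 3.4 kcal/mol.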